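As drawn in `CC(=O)O[C@@H:9](C)[C:5](=O)[CH:7]=[N+:4]=[N-:8]>>CC(=O)O[C@@H:9](C)[CH:7]=[C:5]=O.[N:4]#[N:8]`, the reacting atoms of the reactant lie along a short chain: C9 carries an acetoxy group through its oxygen, a methyl group and a hydrogen, and it is joined to the carbonyl carbon C5, which is joined in turn to the diazo carbon C7. The step drawn here, read from left to right, is a Wolff rearrangement. C7 bears one hydrogen and the diazo group, in which N4 carries the formal positive charge and N8 the formal negative charge. C9 is a stereocentre, with its configuration defined in the drawing. Two molecules stand on the right of the arrow, the ketene `CC(=O)O[C@@H:9](C)[CH:7]=[C:5]=O` and dinitrogen, `[N:4]#[N:8]`. The C7-N4 bond breaks, and N4 leaves with N8; N4-N8, drawn double in the reactant, is drawn triple in dinitrogen. The C9-C5 bond breaks and the C9-C7 bond forms, which places C9 on the former diazo carbon. C5-C7 rises to a double bond. C5 is now bonded only to C7 and to its oxygen, both by double bonds, and C7 carries C9 and one hydrogen. Neither product carries a formal charge. All barriers rest on electronic energies from B3LYP-D3(BJ)/def2-SVP; every structure stays as optimised in the gas phase; a solvent model changes the energy alone; barriers are heights above the reactant at its lowest located minimum. This step's barrier stands at 48.0 kcal/mol in a conductor-like polarizable continuum model of acetonitrile and at 48.4 kcal/mol in the SMD (solvation model based on density) continuum model of acetonitrile; that makes a shift of +0.4 kcal/mol. In the class as counted, 110 steps, the same change of model shifts the barrier by +0.6 kcal/mol in the median, and by +0.3 kcal/mol to +0.8 kcal/mol in eight of ten; this step belongs to those counted and lies within that span. Where a further step of this class comes in, add 0.6 kcal/mol to its barrier in the conductor-like model of acetonitrile to estimate the one in the SMD model of acetonitrile, in most cases within 0.3 kcal/mol (so far does the span reach from its median); the margin takes up the spread of the shift: how near a continuum model comes to a real solvent is another matter. Carried out on this step, the rule gives 48.0 kcal/mol plus 0.6 kcal/mol, that is 48.6 kcal/mol; computed in the SMD model of acetonitrile, the barrier is 48.4 kcal/mol; the two lie 0.2 kcal/mol apart, inside the margin; the barrier in the conductor-like model of acetonitrile, left as it is, lies 0.4 kcal/mol from the value computed in the SMD model of acetonitrile.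

How often such an estimate holds was counted on some computed cases of the class; for further cases it may hold less often.

On the same geometries the more reliable ωB97M-V/def2-TZVP puts this step's gas-phase barrier 9.7 kcal/mol lower than B3LYP-D3(BJ)/def2-SVP does.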